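The drawing `C=C/C=C/[c:2]1o[cH:7][cH:4][cH:1]1.CCC[CH:3]=[O:9]>>C=C/C=C/[C@:2]12O[C@H:7]([CH:4]=[CH:1]1)[O:9][C@H:3]2CCC` puts a butadienyl chain on C2 of the furan ring, beside the ring oxygen, and hydrogen on C7, the carbon on that oxygen's other side. The propyl group sits on C3, the carbonyl carbon of the aldehyde, whose oxygen is O9.

The step drawn here, read from left to right, is a hetero-Diels-Alder reaction of a diene with a heterodienophile.

Two bonds form, C2-C3 and C7-O9. C2-C1 and C4-C7 drop to single bonds, C1-C4 rises to a double bond, and C3-O9 drops to a single bond.

The forecaster reasoned that the furan would have to give up its ring stabilisation. It expected the carbonyl pi bond to be a poor partner for this ring. The butadienyl chain was thought to lower the energy of the starting furan. The new two-oxygen centre at C7 should repay some of the cost. The forecaster expected a difficult step, and it expected the product to lie slightly below the reactants.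

The saddle point of this step is exo, with propyl as the reference group, and its reacting atoms form a ring of six atoms. The setting, unless another is named: electronic energy, ωB97M-V/def2-TZVP//B3LYP-D3(BJ)/def2-SVP, the gas phase, with a barrier measured from the separated molecules.

The calculation gives a barrier of 28.0 kcal/mol at ωB97M-V/def2-TZVP//B3LYP-D3(BJ)/def2-SVP in the gas phase, in electronic energy, above the separated molecules. The blind forecast of 28.0 kcal/mol for the barrier in electronic energy above the separated molecules at ωB97M-V/def2-TZVP//B3LYP-D3(BJ)/def2-SVP in the gas phase was exactly right, which counts as a hit.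

With zero-point energy comes a barrier of 29.6 kcal/mol at ωB97M-V/def2-TZVP//B3LYP-D3(BJ)/def2-SVP in the gas phase, in electronic energy with zero-point energy, above the separated molecules. Expressed as a shift, at B3LYP-D3(BJ)/def2-SVP in the gas phase, electronic energy with zero-point energy in place of electronic energy raises the barrier, counted from the separated molecules, by 1.6 kcal/mol. The next rung is a barrier of 28.8 kcal/mol at ωB97M-V/def2-TZVP//B3LYP-D3(BJ)/def2-SVP in the gas phase, in enthalpy, above the separated molecules. Set against the bare value, at B3LYP-D3(BJ)/def2-SVP in the gas phase, enthalpy in place of electronic energy moves the barrier, counted from the separated molecules, by 0.8 kcal/mol: the two values count as about the same.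

The free energy of activation is the difference in Gibbs free energy between the saddle point and the separated molecules, the quantity that enters a rate through transition state theory. The harmonic treatment yields a barrier of 43.0 kcal/mol at ωB97M-V/def2-TZVP//B3LYP-D3(BJ)/def2-SVP in the gas phase, in free energy (harmonic, 1 atm), above the separated molecules. As a shift, at B3LYP-D3(BJ)/def2-SVP in the gas phase, free energy (harmonic, 1 atm) in place of electronic energy raises the barrier, counted from the separated molecules, by 15.0 kcal/mol. The treatment of the low modes leads to a barrier of 43.6 kcal/mol at ωB97M-V/def2-TZVP//B3LYP-D3(BJ)/def2-SVP in the gas phase, in free energy (low modes after Grimme, 1 atm), above the separated molecules. A change of standard state leads to a barrier of 41.1 kcal/mol at ωB97M-V/def2-TZVP//B3LYP-D3(BJ)/def2-SVP in the gas phase, in free energy (harmonic, 1 M), above the separated molecules. The same change, applied to the Grimme treatment, leads to a barrier of 41.7 kcal/mol at ωB97M-V/def2-TZVP//B3LYP-D3(BJ)/def2-SVP in the gas phase, in free energy (low modes after Grimme, 1 M), above the separated molecules.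

Turning to the level of theory, with the saddle point and the minima on both sides kept as optimised at B3LYP-D3(BJ)/def2-SVP, the barrier in electronic energy above the separated molecules in the gas phase comes to 29.1 kcal/mol at B3LYP-D3(BJ)/def2-SVP, 30.2 kcal/mol at ωB97X-D/6-311+G(d,p), 29.0 kcal/mol at ωB97X-D/def2-SVP and 28.0 kcal/mol at ωB97M-V/def2-TZVP. Two of these can be read as shifts. With B3LYP-D3(BJ)/def2-SVP as the reference, ωB97X-D/6-311+G(d,p)//B3LYP-D3(BJ)/def2-SVP gives a barrier, counted from the separated molecules, that is 1.1 kcal/mol higher, in electronic energy in the gas phase. With B3LYP-D3(BJ)/def2-SVP as the reference, ωB97X-D/def2-SVP//B3LYP-D3(BJ)/def2-SVP moves the barrier, counted from the separated molecules, by no more than 0.1 kcal/mol, in electronic energy in the gas phase: the two values count as about the same.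

The step closes with a 5.7 kcal/mol reaction energy at ωB97M-V/def2-TZVP//B3LYP-D3(BJ)/def2-SVP in the gas phase, in electronic energy, between the separate, relaxed molecules of the two sides. The blind forecast of -2.0 kcal/mol for the reaction energy in electronic energy between the separate, relaxed molecules of the two sides at ωB97M-V/def2-TZVP//B3LYP-D3(BJ)/def2-SVP in the gas phase was 7.7 kcal/mol too low. The path has a 10.0 kcal/mol reaction energy at ωB97M-V/def2-TZVP//B3LYP-D3(BJ)/def2-SVP in the gas phase, in electronic energy, between the minima at the two ends of the path. Its geometry level gives an 18.6 kcal/mol reaction energy at B3LYP-D3(BJ)/def2-SVP in the gas phase, in electronic energy, between the minima at the two ends of the path.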